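`O=c1o[cH:7][cH:3][cH:5][cH:8]1.Cl[CH:2]=[CH2:6]>>O=C1O[C@H:7]2[CH:3]=[CH:5][C@@H:8]1[C@H:2](Cl)[CH2:6]2`

`O=c1o[cH:7][cH:3][cH:5][cH:8]1.Cc1ccc([CH:2]=[CH2:6])cc1>>Cc1ccc([C@H:2]2[C@@H:8]3C(=O)O[C@@H:7]([CH:3]=[CH:5]3)[CH2:6]2)cc1`

The pair shown is made of two reactions of a single class: from left to right as drawn, a Diels-Alder reaction of a 2-pyrone with an alkene each time.

One group is changed between the two structures: on C2 the chloro member carries a chlorine atom, and the 4-methylphenyl member carries a 4-methylphenyl group. The left-hand side of each reaction holds two separate molecules. The first is the pyrone, the same in both members: a six-membered ring of five carbons and one oxygen, with a carbonyl group on one of the carbons beside that oxygen. C7 is the other carbon beside the ring oxygen, C8 is the ring carbon bonded to the carbonyl carbon, and C3 and C5 lie between C7 and C8. The second molecule is the alkene, with C2 double-bonded to C6, a methylene end.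

The right-hand side of each reaction holds one bicyclic molecule. It has two bonds that the left-hand side lacks: C8-C2 forms and C7-C6 forms. No bond between these atoms is gone entirely. C2-C6, C3-C7 and C8-C5 each drop to a single bond, and C5-C3 rises to a double bond.

The changed group sits on C2 on both sides, directly on an atom whose bonds change. On the left-hand side, C2 is bonded to C6; on the right-hand side, it is bonded to C6 and C8. The 4-methylphenyl group is attached to C2 through a ring carbon, and its methyl group stands further off, on the opposite carbon of that ring.

The four numbers rest on the structures optimised in the gas phase; right-hand side less left-hand side, taken between the separate, relaxed molecules of the two sides: that is either member's reaction energy; lower means more negative or less positive, and a lower member is named only where the two differ by more than 1.0 kcal/mol; the level B3LYP-D3(BJ)/def2-SVP and electronic energy are common to the four reaction energies. The reaction energies in the gas phase are -26.9 kcal/mol (the chloro member) and -23.3 kcal/mol (the 4-methylphenyl member); the difference comes to 3.6 kcal/mol, and the lower value belongs to the chloro member. In a conductor-like polarizable continuum model of toluene, -26.7 kcal/mol is computed as the reaction energy of the chloro member, -22.8 kcal/mol as that of the 4-methylphenyl member, so that the chloro member lies 3.9 kcal/mol lower. Run the 4-methylphenyl member's reaction forwards and the chloro member's backwards, on paper: the energy of that exchange is the 4-methylphenyl member's reaction energy less the chloro member's. The step from the gas phase to the conductor-like model of toluene changes the reaction energy of the chloro member by +0.2 kcal/mol and that of the 4-methylphenyl member by +0.5 kcal/mol; with its sign, the difference is +3.6 kcal/mol before and +3.9 kcal/mol after the change, 0.3 kcal/mol apart. For this class the count runs over 178 pairs, which draw on 125 reactions: a pair's difference changes by a median of 0.2 kcal/mol, against 0.5 kcal/mol for a reaction energy alone, both as sizes; in eight pairs out of ten the change is 0.4 kcal/mol or less; for the 124 pairs that can be ranked in the gas phase, the ranking in the conductor-like model of toluene is the same in 120, reversed in none and too close to call in 4; that count includes this pair. On a further pair from this class, estimate the difference in the conductor-like model of toluene by the one in the gas phase; eight times out of ten the two lie within 0.4 kcal/mol; the ranking is kept in 120 of 124 ranked pairs; the 0.2 kcal/mol of a difference compares with 0.5 kcal/mol for a reaction energy on its own: at least double; the accuracy of the continuum model is not what these counts test. For this pair the rule is off by 0.3 kcal/mol, a miss within the 0.4 kcal/mol that covers eight pairs in ten; the ranking is the same both times: the chloro member lies lower in the gas phase and in the conductor-like model of toluene.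

How often such an estimate holds was counted on some computed cases of the class; for further cases it may hold less often.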